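Notes for later, on `c1ccc([N+:7](=[CH2:9])[O-:6])cc1.CN(C)C(=O)[C:2]#[CH:1]>>CN(C)C(=O)[C:2]1=[CH:1][O:6][N:7](c2ccccc2)[CH2:9]1`.

Bonds to make: C9-C2 and O6-C1. Every connection on the left is still there on the right, and no atom leaves. C9-N7 drops to a single bond. The triple bond C2-C1 ends as a double bond. N7 and O6 stay bonded, drawn single on both sides, but the formal charges they carry on the left are gone in the product.

As drawn, from left to right, this step is a 1,3-dipolar cycloaddition of a nitrone to an alkyne.

Partner A is `[CH2:9]=[N+:7]([O-:6])c1ccccc1`, which bears O6, N7 and C9, and partner B is `[CH:1]#[C:2]C(=O)N(C)C`, which bears C1 and C2.

Now the surroundings of the reacting atoms. N7 carries the phenyl ring, and C9 is a plain methylene end with two hydrogens. C2 carries the dimethylamide group, while C1 has one hydrogen. The drawing pairs O6 with C1, the hydrogen-bearing end, and C9 with C2, the end with the dimethylamide group. The product ring has five atoms: O6, N7, C9, C2 and C1.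

Open questions. Do the two new bonds grow in step, or does one run ahead? Which partner hands over electrons, and how much? What does each partner pay to bend into shape? How high is the climb, and where does the step end?

At the transition state the reacting atoms form a ring of five atoms. The optimised saddle point has 2.25 Å for C9-C2 and 2.07 Å for O6-C1 at the transition state. For scale, the ring closes with C9-C2 measuring 1.52 Å at the product end of the path and O6-C1 measuring 1.34 Å.

Lengths alone leave the question of progress open, so on to bond orders. Charges are IAO charges and bond orders are Wiberg bond orders in the IAO basis, at B3LYP-D3(BJ)/def2-SVP. The bond order of C9-C2 at the transition state, 0.29, and that of O6-C1, 0.33, are about the same. The bonds already drawn in the partners carry a bond order of 1.40 for C9-N7 at the transition state, a bond order of 2.46 for C2-C1 and a bond order of 1.21 for N7-O6.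

How far has each new bond come on its own scale? C9-C2 has covered 29% of the way to its product bond order, and O6-C1 has covered 30% of the way to its product bond order. Does one of them run ahead, then? At the transition state, O6-C1 and C9-C2 are about equally far along, with a synchronicity of 0.99 at the transition state. And where on the path does this saddle point lie? This is an early transition state.

Next, the direction of electron flow. Partner A has given up 0.07 e of charge at the transition state, and partner B has taken up 0.07 e of charge at the transition state. Do the frontier orbitals single out one pairing of the partners? The gap from the HOMO of partner A to the LUMO of partner B at B3LYP-D3(BJ)/def2-SVP, 5.3 eV, and the gap from the HOMO of partner B to the LUMO of partner A at B3LYP-D3(BJ)/def2-SVP, 5.3 eV, are about the same.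

Time for energies: unless something else is named, barriers are counted from the complex of the two partners and given in free energy (harmonic, 1 atm), in the gas phase, at ωB97M-V/def2-TZVP//B3LYP-D3(BJ)/def2-SVP.

What does the bending cost each partner? The electronic distortion energy of partner B at B3LYP-D3(BJ)/def2-SVP in the gas phase, 7.3 kcal/mol, is smaller than that of partner A, 9.1 kcal/mol. And what do the two bent partners get back from each other? The calculation has an electronic interaction energy of -15.7 kcal/mol between the two distorted partners at the transition state at B3LYP-D3(BJ)/def2-SVP in the gas phase.

How high is the climb itself? The step comes out with a barrier of 15.0 kcal/mol at ωB97M-V/def2-TZVP//B3LYP-D3(BJ)/def2-SVP in the gas phase, in free energy (harmonic, 1 atm), above the complex of the two partners.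

Where does it end? The path closes with a reaction energy of -40.4 kcal/mol at ωB97M-V/def2-TZVP//B3LYP-D3(BJ)/def2-SVP in the gas phase, in free energy (harmonic, 1 atm), between the minima at the two ends of the path.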